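What is the barrier of the step `C[Si](C)(C)Oc1cc[c:4](-[c:9]2[n:6][o:2][c:1](=O)[o:8]2)o1>>C[Si](C)(C)Oc1cc[c:4]([N:6]=[C:9]=[O:8])o1.O=[C:1]=[O:2]`, and what does that number depend on? The furan ring bears a trimethylsiloxy group on one carbon beside its ring oxygen and a five-membered heterocycle on the other. That heterocycle holds two carbons, two oxygens and one nitrogen. C4 is the furan carbon that bears it, and C4 is joined to C9. C9 is bonded to N6 and O8, O2 links N6 to C1, and C1 carries a carbonyl oxygen and closes the ring through O8. C4-N6 forms, while C4-C9, N6-O2 and C1-O8 break. C9-O8 rises to a double bond and O2-C1 rises to a double bond. As drawn, from left to right, this step is a loss of carbon dioxide from a dioxazolone to an isocyanate (the Lossen type).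

The forecaster pictured C4 moving from C9 to N6 in one concerted motion with ring opening. It reasoned that the barrier would depend on how easily the nitrogen-oxygen bond stretches and how well the migrating carbon supports the electron-poor nitrogen. The furan oxygen and the siloxy oxygen were thought to push electron density into the ring, so C4 should be a good migrating carbon. The forecaster reasoned that this synchronised shift would keep the barrier in check. The forecaster expected the step to run strongly downhill. It reasoned that two weak bonds would give way to the second carbon-oxygen double bond of carbon dioxide and a carbon-oxygen double bond in the isocyanate. It assumed that opening the ring and freeing a gas molecule would help as well.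

For the calculation, energies are given in electronic energy at ωB97M-V/def2-TZVP//B3LYP-D3(BJ)/def2-SVP in the gas phase and a barrier is counted from the reactant at its lowest located minimum, unless something else is named. For the height of the saddle point, the barrier in electronic energy above the reactant at its lowest located minimum in the gas phase, always with the saddle point and the minima on both sides as optimised at B3LYP-D3(BJ)/def2-SVP, comes to 38.0 kcal/mol at B3LYP-D3(BJ)/def2-SVP, 43.8 kcal/mol at M06-2X/6-311+G(d,p), 44.3 kcal/mol at PBE0-D3(BJ)/def2-SVP and 42.3 kcal/mol at ωB97M-V/def2-TZVP. The blind forecast of 31.0 kcal/mol for the barrier in electronic energy above the reactant at its lowest located minimum at ωB97M-V/def2-TZVP//B3LYP-D3(BJ)/def2-SVP in the gas phase was 11.3 kcal/mol too low.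

Two of these levels can be set against the level of the geometry. Set against B3LYP-D3(BJ)/def2-SVP, M06-2X/6-311+G(d,p)//B3LYP-D3(BJ)/def2-SVP raises the barrier, counted from the reactant at its lowest located minimum, by 5.8 kcal/mol; both barriers are in electronic energy in the gas phase. Set against B3LYP-D3(BJ)/def2-SVP, PBE0-D3(BJ)/def2-SVP//B3LYP-D3(BJ)/def2-SVP raises the barrier, counted from the reactant at its lowest located minimum, by 6.3 kcal/mol; both barriers are in electronic energy in the gas phase.

Now to where the step leads. The path closes with a reaction energy of -40.7 kcal/mol at ωB97M-V/def2-TZVP//B3LYP-D3(BJ)/def2-SVP in the gas phase, in electronic energy, between the minima at the two ends of the path. The calculation also yields a reaction energy of -45.3 kcal/mol at B3LYP-D3(BJ)/def2-SVP in the gas phase, in electronic energy, between the minima at the two ends of the path. It further finds a reaction energy of -36.5 kcal/mol at ωB97M-V/def2-TZVP//B3LYP-D3(BJ)/def2-SVP in the gas phase, in electronic energy, between the separate, relaxed molecules of the two sides. The blind forecast of -50.0 kcal/mol for the reaction energy in electronic energy between the separate, relaxed molecules of the two sides at ωB97M-V/def2-TZVP//B3LYP-D3(BJ)/def2-SVP in the gas phase was 13.5 kcal/mol too low.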